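`c1([c:5]([cH:4][c:9](cc1)C(=O)O)NC(CC(c1ccc(cc1)-c1ccccc1)=O)=O)OC.[CH3:7]`

The forecaster looked at the structures and saw one question, what happens at C4: `c1([c:5]([cH:4][c:9](cc1)C(=O)O)NC(CC(c1ccc(cc1)-c1ccccc1)=O)=O)OC.[CH3:7]>>O=C(c1ccc(-c2ccccc2)cc1)CC(N[C:5]1=C(OC)C=C[C:9]([C@@H:4]1[CH3:7])C(O)=O)=O`. The forecaster thought that C4 would change from a flat ring carbon to a tetrahedral one. It reasoned that the ring would become a cyclohexadienyl radical.

As drawn, the step is an addition of a small carbon radical to a ring carbon of a six-membered aromatic ring.

How hard should the addition be on electronic grounds alone? The forecaster judged the methyl radical to be nearly neutral and very reactive. It expected a small electronic barrier. Addition at C4 should put the unpaired electron on C9, on C5 and on the ring carbon para to C4. The forecaster reasoned that the carboxylic acid on C9 would delocalize the spin. It thought that the amide nitrogen on C5 would offer further stabilization. These two effects should lower the barrier slightly against that of plain benzene. The forecaster judged that the substituted neighbours of C4 would cost the small methyl radical only a minor penalty.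

What would the free energy add to this? The forecaster reasoned that bringing two separated species together would cost translational and rotational entropy. It expected that cost to come on top of the electronic barrier.

And what should the transition state look like? The forecaster argued that the new sigma bond would more than repay what the ring would give up. It expected an exothermic addition with a low barrier to have an early transition state. The forming C4-C7 bond should be long there.

Now the calculation. OrbMol v2 (a neural network potential) gave energies and geometries. For the numbers, the scale is gas-phase free energy (low modes after Grimme, 298 K, 1 atm), from the separated molecules.

What is the energy balance between the two sides? This step has a reaction energy of -6.2 kcal/mol, between the isolated, relaxed molecules of the two sides.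

How high is the barrier between them? The computation shows a 16.0 kcal/mol barrier. The blind forecast of 17.0 kcal/mol for the barrier came out 1.0 kcal/mol too high. The path began from one initial conformer.

What happens in the ring around C4? The two ring bonds at this carbon are C9-C4 and C4-C5. The computed structures have C9-C4 of length 1.40 Å at the reactant end and a C4-C5 distance of 1.38 Å at the reactant end of the path. Then come a C9-C4 distance of 1.42 Å at the transition state and a C4-C5 distance of 1.40 Å at the saddle point. The other side shows a C9-C4 length of 1.50 Å in the path's last minimum and a C4-C5 distance of 1.50 Å at the path's product end.

That leaves the new bond. In the product C4 bears the methyl group and a hydrogen. The optimised structure has C4-C7 at 1.55 Å at the end of the path. Against this stands a C4-C7 distance of 2.22 Å at the saddle point. The forecast of 2.30 Å for C4-C7 proved 0.08 Å too long. The potential was fitted to ωB97M-V/def2-TZVPD. A fit to DFT on like steps raised the energy of the separated reactants by four tenths of a kcal/mol.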